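What sits on the reacting atoms? In the substrate `c12n(-c3[c:7](c4ccccc4cc3)[O-:6])c(nc2cccc1)N`, the oxygen O6 bears the formal negative charge and stands on C7 of a naphthalene ring. The ring carbon next to C7 carries an aminobenzimidazole group through a ring nitrogen. In the fluorobenzyl bromide `[CH2:1]([Br:2])c1ccc(F)cc1`, C1 is a methylene carbon that bears Br2 and a benzene ring with fluorine in the para position. Drawn in full, the reaction is `n1c(N)n(-c2ccc3ccccc3[c:7]2[O-:6])c2ccccc21.c1([CH2:1][Br:2])ccc(cc1)F>>c1c2nc(n(-c3ccc4ccccc4[c:7]3[O:6][CH2:1]c3ccc(F)cc3)c2ccc1)N.[Br-:2]`. The change drawn is a substitution of halide by an aryloxide. Which bonds must change? O6-C1 forms and C1-Br2 breaks.

What can be expected from the drawing alone? The forecaster reasoned that C1 was open to attack and that the ring would conjugate with that carbon at the saddle point. The forecaster judged the oxide a weaker base than an alkoxide because its charge spread into the naphthalene ring. It reasoned that the amino group might stabilise the charge on O6 and that this help would be partly given up at the saddle point. The forecaster concluded that these effects would give a barrier above that of a bare alkoxide. The forecaster expected a clearly exothermic step because a strong carbon-oxygen bond would form and a stable bromide ion would be released. It concluded that the transition state should be early, with the forming bond long and the breaking bond stretched only a little.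

Where do the atoms stand? The calculation shows C1-Br2 at 1.98 Å in the path's first minimum and O6-C1 at 1.46 Å at the product end of the path. The computed saddle point has lengths of 1.98 Å for O6-C1 and 2.55 Å for C1-Br2 at the saddle, with an angle O6-C1-Br2 of 166° in the transition state. For the forming bond, the blind guess of 2.03 Å for O6-C1 in the transition state ended up 0.05 Å too long. The forecast of 2.36 Å for C1-Br2 came out 0.19 Å too short.

Lengths alone leave a question open: how much bonding do they carry? The charges and the Wiberg bond orders were computed with GFN2-xTB. The saddle point carries an O6-C1 bond order of 0.35 at the transition state and a C1-Br2 bond order of 0.41. And which partner gives electrons? The substrate has given up charge at the saddle point, and the fluorobenzyl bromide has taken up charge at the saddle point.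

How high, then, is the barrier? Values are gas-phase electronic energy, counted from the partners' complex, save where noted. Both geometries and energies are those of a neural network potential, OrbMol v2. This step has a barrier of 19.4 kcal/mol. The blind forecast of 11.0 kcal/mol for the barrier came out 8.4 kcal/mol too low. A single initial conformer underlies the barrier. The potential stands in for ωB97M-V/def2-TZVPD.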